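Let us begin with what sits on the reacting atoms in `COC(=O)C[C:4]#[N+:6][S-:3].c1csc([CH:8]=[CH2:7])n1>>COC(=O)C[C:4]1=[N:6][S:3][C@H:8](c2nccs2)[CH2:7]1`. On the left you have a chain of three atoms, C4, N6 and S3, with a formal plus on N6 and a formal minus on S3: a nitrile sulfide. C4 and N6 are joined by a triple bond, and S3 is the terminal atom, bonded to N6 alone. What stands on C4? A methylene group, and that methylene separates C4 from the methyl ester. The other partner is a vinyl group on a thiazole ring. C8 is the inner vinyl carbon: it bears one hydrogen and is bonded directly to the ring carbon that lies between the ring sulfur and the ring nitrogen. C7 is the outer methylene end.

Now, which atoms can meet? The chain has two ends, C4 and S3, and the alkene has two carbons, C7 and C8. Join each end of the chain to one alkene carbon and a ring closes. Which pairing does the drawn product carry? C4 is bonded to the methylene end C7, and S3 is bonded to C8, the carbon that bears the thiazole ring. So C4-C7 and S3-C8 are the two new bonds. C4-N6 drops to a double bond, and C7-C8 drops to a single bond. N6 and S3 stay joined, and the product carries no formal charge on either of them. The product is a five-membered ring of three carbons, one nitrogen and one sulfur, with a carbon-nitrogen double bond in it. The ester side chain and the thiazole ring stand outside this new ring, and both come through unchanged. How high is the barrier to this step?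

No structure was relaxed in a solvent: each number there rests on single points at the gas-phase geometries and is set against the gas phase; energies are electronic, at B3LYP-D3(BJ)/def2-SVP, the barrier counted from the complex of the two partners; 0.5 kcal/mol or less counts as about the same. For this ring closure the calculation finds a barrier of 7.2 kcal/mol in the gas phase. Acetonitrile raises the barrier by 1.7 kcal/mol in the conductor-like model and raises it by 1.4 kcal/mol in SMD. Toluene raises the barrier by 0.8 kcal/mol in the conductor-like model and raises it by 0.8 kcal/mol in SMD. In the conductor-like model the barrier comes out 0.9 kcal/mol higher in acetonitrile than in toluene. By charge is meant the IAO charge. The labelled atoms are, as drawn, C4, N6 and S3 of the nitrile sulfide and C7 and C8 of the vinyl group, and at them C4-C7 and S3-C8 form as new bonds, while C4-N6 drops to a double bond and C7-C8 drops to a single bond. The labelled atoms bear about as much charge, whatever its sign, at the transition state as at the reactant end of the path. In every 100 steps computed alike whose labelled atoms bear about as much charge, signs aside, at the transition state, acetonitrile in the conductor-like model lowers the barrier in 51, raises it in 16 and leaves it about the same in 33: this step belongs to the 16 with the higher barrier; in SMD acetonitrile raises this step's barrier.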